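What is the barrier of the step below, and how does its value depend on the starting point of the count and on the level of theory?

The five-membered ring of `O=[c:5]1[o:1][c:9](C2OCCO2)[n:4][s:7]1` carries an exocyclic oxygen on C5, which is bonded to O1 and S7, and a dioxolane ring on C9, which is bonded to O1 and N4. Drawn in full, the step is `O=[c:5]1[o:1][c:9](C2OCCO2)[n:4][s:7]1>>O=[C:5]=[O:1].C1COC([C:9]#[N+:4][S-:7])O1`. The bonds C9-O1 and S7-C5 break. C5 leaves with O1 and the exocyclic oxygen, while C9, N4 and S7 remain joined. The step drawn here, read from left to right, is a loss of carbon dioxide from a 1,3,4-oxathiazol-2-one to a nitrile sulfide.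

From the structures alone, the forecaster reasoned that the very stable carbon dioxide would drive the step. It expected a high cost for making the nitrile sulfide, a high-energy dipole. The forecaster judged that the dioxolane ring would act much like a simple alkyl group. The forecaster thought that this ring should need heating well above room temperature, and it inferred a barrier of matching height. It also reasoned that gain and cost would nearly cancel, and it expected the products to end on the uphill side.

To answer in numbers, unless something else is named, an energy here is an electronic energy at ωB97M-V/def2-TZVP on geometries from B3LYP-D3(BJ)/def2-SVP in the gas phase, and a barrier is counted from the reactant at its lowest located minimum. In the calculation the step has a 44.4 kcal/mol barrier in electronic energy above the reactant at its lowest located minimum at ωB97M-V/def2-TZVP//B3LYP-D3(BJ)/def2-SVP in the gas phase. On the barrier: the blind forecast of 34.0 kcal/mol for the barrier in electronic energy above the reactant at its lowest located minimum at ωB97M-V/def2-TZVP//B3LYP-D3(BJ)/def2-SVP in the gas phase lies 10.4 kcal/mol under the calculated value.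

The count can also start on the path itself, which yields a 43.3 kcal/mol barrier in electronic energy above the minimum at the reactant end of the path at ωB97M-V/def2-TZVP//B3LYP-D3(BJ)/def2-SVP in the gas phase.

Next comes the level of theory, with the geometries unchanged. Across the levels, the barrier in electronic energy above the reactant at its lowest located minimum in the gas phase, always with the saddle point and the minima on both sides as optimised at B3LYP-D3(BJ)/def2-SVP, comes to 37.1 kcal/mol at B3LYP-D3(BJ)/def2-SVP, 44.5 kcal/mol at M06-2X/6-31G(d), 43.7 kcal/mol at M06-2X/def2-TZVP, 43.0 kcal/mol at PBE0-D3(BJ)/def2-SVP and 44.4 kcal/mol at ωB97M-V/def2-TZVP. Taking the geometry's own level as the reference, going from B3LYP-D3(BJ)/def2-SVP to M06-2X/6-31G(d)//B3LYP-D3(BJ)/def2-SVP, in electronic energy in the gas phase, raises the barrier, counted from the reactant at its lowest located minimum, by 7.4 kcal/mol. In the same way, going from B3LYP-D3(BJ)/def2-SVP to M06-2X/def2-TZVP//B3LYP-D3(BJ)/def2-SVP, in electronic energy in the gas phase, raises the barrier, counted from the reactant at its lowest located minimum, by 6.6 kcal/mol. Likewise, going from B3LYP-D3(BJ)/def2-SVP to PBE0-D3(BJ)/def2-SVP//B3LYP-D3(BJ)/def2-SVP, in electronic energy in the gas phase, raises the barrier, counted from the reactant at its lowest located minimum, by 5.9 kcal/mol.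

Where does the step lead? The path shows a reaction energy in electronic energy between the minima at the two ends of the path at B3LYP-D3(BJ)/def2-SVP in the gas phase that comes to 11.0 kcal/mol. It also shows a reaction energy in electronic energy between the minima at the two ends of the path at ωB97M-V/def2-TZVP//B3LYP-D3(BJ)/def2-SVP in the gas phase that comes to 19.2 kcal/mol. The step carries a reaction energy in electronic energy between the separate, relaxed molecules of the two sides at ωB97M-V/def2-TZVP//B3LYP-D3(BJ)/def2-SVP in the gas phase that comes to 23.9 kcal/mol. The blind forecast of 6.0 kcal/mol for the reaction energy in electronic energy between the separate, relaxed molecules of the two sides at ωB97M-V/def2-TZVP//B3LYP-D3(BJ)/def2-SVP in the gas phase lies 17.9 kcal/mol under the calculated value.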